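Notes on a small imine: the nitrogen sits between a terminal methylene end and the methylene of an ethyl group, and those two carbons are the reacting ones. The step as drawn: `C[CH2:7][N:5]=[CH2:8]>>C[CH:7]=[N+:5]=[CH-:8].[H][H]`. This step is classed by the bonds that change in it: a hydrogen-hydrogen bond forms, two carbon-hydrogen bonds break and a carbon-nitrogen single bond becomes a double bond; the other members are steps that start from one molecule, taken from two public data sets and computed anew, that share this pattern. Of a structure only the changing bonds, and which of them have an atom in common, decide on membership; 7 non-hydrogen atoms is the largest member's size.

Now the atoms of the reactant, `[CH2:8]=[N:5][CH2:7]C`. N5 carries no hydrogen of its own: it has a double bond to C8 and a single bond to C7. C8 holds H8 and one further hydrogen. C7 holds H7, one further hydrogen and the methyl group. The two hydrogens in play sit on different carbons, with N5 between those carbons, and at the start there is no bond between them.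

In this one step C8-H8 breaks, C7-H7 breaks and H8-H7 forms, giving dihydrogen, `[H][H]`, as a separate molecule. C7-N5 rises to a double bond. The organic product, `[CH-:8]=[N+:5]=[CH:7]C`, is a carbon-nitrogen-carbon chain with two double bonds meeting at N5, which bears a formal plus charge. C8 bears a formal minus charge and one hydrogen; C7 bears one hydrogen and the methyl group. One neutral molecule goes in, and two neutral molecules come out.

The two barriers told here count from the minimum at the reactant end of the path; in this class one molecule passes through the saddle point; all at B3LYP-D3(BJ)/def2-SVP, geometries and harmonic frequencies too, as an ideal gas at 298.15 K and 1 atm. To reach a free energy of activation the electronic barrier is corrected for zero-point energy, for thermal enthalpy and, through minus the temperature times its change, for entropy. In free energy the barrier of this step reads 65.5 kcal/mol, in electronic energy 71.3 kcal/mol: they differ by the correction, -5.8 kcal/mol. In the 40 steps counted for this class the median correction is -5.8 kcal/mol, four in five from -6.7 kcal/mol to -4.6 kcal/mol; this step's correction lies inside that range. An estimate for a further step of the class: its electronic barrier with 5.8 kcal/mol taken off, give or take 1.2 kcal/mol; at least four counted steps in five bear that out. Applied here the rule yields 65.5 kcal/mol, the calculation 65.5 kcal/mol; that leaves 0.0 kcal/mol, which is inside the margin.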